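Start with what is drawn. The 2-furyl member runs as `CC[C:5]([CH:9]=[CH2:7])=[CH2:8].c1coc(C[CH:6]=[O:1])c1>>CC[C:5]1=[CH:9][CH2:7][C@@H:6](Cc2ccco2)[O:1][CH2:8]1`, and the fluoro member runs as `CC[C:5]([CH:9]=[CH2:7])=[CH2:8].FC[CH:6]=[O:1]>>CC[C:5]1=[CH:9][CH2:7][C@@H:6](CF)[O:1][CH2:8]1`. Both use the same diene, `[CH2:7]=[CH:9][C:5](=[CH2:8])CC`, with an ethyl group on C5, the inner carbon joined to C8 and C9. C7 and C8 are the two methylene ends of that diene.

The partner each time is an aldehyde, with C6 as the carbonyl carbon and O1 as its oxygen. Besides its hydrogen, C6 carries one methylene carbon, and that carbon is where the two members part. In `[O:1]=[CH:6]Cc1ccco1` it bears a 2-furyl ring, and in `[O:1]=[CH:6]CF` it bears a fluorine. The change therefore sits next to C6, an atom that gains a bond, and touches no reacting atom itself.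

Two bonds form: C7-C6 at the carbonyl carbon and C8-O1 at the oxygen. In the drawing, C6-O1 drops to a single bond, C5-C8 drops to a single bond and C7-C9 drops to a single bond. C9-C5 rises to a double bond. The product ring has six atoms, one of them oxygen.

What does a swap one atom away from C6 do to the barrier? The forecaster pictured the diene as the electron-rich partner and the carbonyl as the electron-poor one. It reasoned that the barrier would depend mainly on how low the empty orbital of the carbonyl would sit. The forecaster expected the fluorine to pull electron density away and make C6 more electrophilic. The forecaster thought the furan ring would pull only mildly from its far end. The forecaster expected the fluoro member to have the lower barrier. It expected a moderate gap, since the pull of the fluorine should fade across the one carbon between it and C6.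

Unless something else is named, barriers are counted from the separated molecules and given in electronic energy, in the gas phase, at ωB97M-V/def2-TZVP//B3LYP-D3(BJ)/def2-SVP. On the two barriers: the blind forecast that the fluoro member would have the lower barrier holds: the barrier in electronic energy above the separated molecules at ωB97M-V/def2-TZVP//B3LYP-D3(BJ)/def2-SVP in the gas phase for the fluoro member, 24.3 kcal/mol, is lower than that for the 2-furyl member, 25.8 kcal/mol. Set side by side, the barrier in electronic energy above the separated molecules at ωB97M-V/def2-TZVP//B3LYP-D3(BJ)/def2-SVP in the gas phase of the fluoro member lies 1.5 kcal/mol below that of the 2-furyl member. The blind forecast of 2.0 kcal/mol for the gap by which the fluoro member would lie below the other, both barriers taken in electronic energy above the separated molecules at ωB97M-V/def2-TZVP//B3LYP-D3(BJ)/def2-SVP in the gas phase, came out 0.5 kcal/mol too large, which counts as a hit.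

Now to the transition state, where the reacting atoms form a ring of six atoms on the exo path in each member. The changed group stands next to C6. The bond to ask about next is C7-C6, with C8-O1 at the oxygen of the same carbonyl beside it. The 2-furyl member has C7-C6 at 2.07 Å and C8-O1 at 2.03 Å at the transition state of the 2-furyl member, and the fluoro member has C7-C6 at 2.06 Å and C8-O1 at 2.06 Å at the transition state of the fluoro member.

Charges are IAO charges and bond orders are Wiberg bond orders in the IAO basis, at B3LYP-D3(BJ)/def2-SVP. On the reacting atoms and the carbon-carbon bond, the two members are about the same in the C7-C6 distance, the charge on C7, the charge on C8, the charge on C6 and the charge on O1, all at the transition state. As for the place of the saddle point along the path, the transition state is central in both members.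

Then comes the end of the step, the finished ring: the reaction energy in electronic energy between the separate, relaxed molecules of the two sides at ωB97M-V/def2-TZVP//B3LYP-D3(BJ)/def2-SVP in the gas phase for the fluoro member, -30.7 kcal/mol, is lower than that for the 2-furyl member, -29.5 kcal/mol. The geometry's own level can stand beside all this: the barrier in electronic energy above the separated molecules at B3LYP-D3(BJ)/def2-SVP in the gas phase for the 2-furyl member, 20.0 kcal/mol, is higher than that for the fluoro member, 17.4 kcal/mol.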